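The question: in the step `[N-:2]=[N+:3]=[O:9].C[Si](C)(C)[C:4](C)=[CH2:8]>>C[Si](C)(C)[C@@:4]1(C)[O:9][N:3]=[N:2][CH2:8]1`, how high is the barrier and what does the transition state look like?

The forecaster could see the structures, the bonds that change, the level and the medium. It saw no number of the calculation, so every length and energy below was hidden from it. As drawn, from left to right, this step is a 1,3-dipolar cycloaddition of nitrous oxide to an alkene. Partner A is `[N-:2]=[N+:3]=[O:9]`, which bears N2, N3 and O9, and partner B is `[CH2:8]=[C:4](C)[Si](C)(C)C`, which bears C4 and C8.

Begin with the drawing. In partner A the atoms run N2, N3, O9 in a chain. In partner B, C4 carries the trimethylsilyl group and a methyl group, and C8 is a methylene end joined to C4 by a double bond. The product is a ring of five atoms: O9, N3, N2, C8 and C4. Two bonds form, O9-C4 and N2-C8. O9-N3 drops to a single bond, and C4-C8 drops to a single bond.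

From these structures the forecaster reasoned that nitrous oxide was a poor dipole. It expected that bending the linear dipole into the shape of the ring would cost energy, and it expected the loss of translational and rotational entropy in a bimolecular step to add to the barrier. The forecaster thought, probably mistakenly, that N2 would be the nucleophilic end of the dipole; in nitrous oxide the oxygen is usually the nucleophilic end and the terminal nitrogen the electrophilic one. On the forecaster's premise, N2 should bond to the exposed methylene carbon C8 at the shorter distance. The forecaster expected the oxygen O9, which on the same premise it took to be electrophilic, to reach C4 from farther away because C4 was becoming a quaternary carbon. The forecaster concluded that a transition state with a bent dipole and two appreciably developed bonds should be central.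

Now the calculation, and the overall form of the path. The path has a single stage.

The two new bonds come next, each taken on its own. For N2-C8, the product ring has an N2-C8 distance of 1.48 Å at the product end of the path, and the optimised saddle point has an N2-C8 distance of 1.98 Å at the transition state. The forecast of 2.05 Å for N2-C8 proved 0.07 Å too long, which counts as a hit.

The bond from oxygen to the substituted carbon is the other one to measure. For O9-C4, the product ring has an O9-C4 distance of 1.47 Å at the product end of the path, and the optimised saddle point has an O9-C4 distance of 2.17 Å at the transition state. The forecast of 2.30 Å for O9-C4 proved 0.13 Å too long, which counts as a hit.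

Distances alone leave open how much bonding has developed, and for that the electron distribution is needed. The bond orders are of Wiberg's kind, in the IAO basis and the charges are IAO charges, at B3LYP-D3(BJ)/def2-SVP. The bond order of O9-C4 at the transition state, 0.29, is smaller than that of N2-C8, 0.46. Alongside these stand a bond order of 1.38 for O9-N3 at the transition state, a bond order of 1.46 for C4-C8 and a bond order of 2.08 for N2-N3.

How far along the path does this place the saddle point? N2-C8 has made 47% of its change in bond order, and O9-C4 has made 32% of its change in bond order. On average the two forming bonds stand at 40% of their change in bond order, and the calculation adds a synchronicity of 0.81 at the transition state. The blind forecast that the transition state would be central does not hold: the saddle point is early.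

That leaves the energies, the remaining part of the question. Energies are given in free energy (harmonic, 1 atm) at ωB97M-V/def2-TZVP//B3LYP-D3(BJ)/def2-SVP in the gas phase and a barrier is counted from the separated molecules, unless something else is named.

The frontier orbitals are the place to start. Partner A has the HOMO of partner A at -9.4 eV at B3LYP-D3(BJ)/def2-SVP and the LUMO of partner A at -0.5 eV at B3LYP-D3(BJ)/def2-SVP. Partner B has the HOMO of partner B at -6.9 eV at B3LYP-D3(BJ)/def2-SVP and the LUMO of partner B at 0.1 eV at B3LYP-D3(BJ)/def2-SVP. The gap from the HOMO of partner A to the LUMO of partner B at B3LYP-D3(BJ)/def2-SVP, 9.5 eV, is larger than the gap from the HOMO of partner B to the LUMO of partner A at B3LYP-D3(BJ)/def2-SVP, 6.4 eV.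

Reaching the geometry of the saddle point has its price for each molecule. The electronic distortion energy of partner A at B3LYP-D3(BJ)/def2-SVP in the gas phase, 34.7 kcal/mol, is larger than that of partner B, 8.2 kcal/mol. Opposite these costs stands an electronic interaction energy of -22.9 kcal/mol between the two distorted partners at the transition state at B3LYP-D3(BJ)/def2-SVP in the gas phase.

For the step as a whole, the calculation gives a reaction energy of 2.1 kcal/mol between the separate, relaxed molecules of the two sides, in free energy (harmonic, 1 atm) at ωB97M-V/def2-TZVP//B3LYP-D3(BJ)/def2-SVP in the gas phase.

Last comes the climb itself. The electronic profile has a barrier that comes to 19.9 kcal/mol above the separated molecules, in electronic energy at B3LYP-D3(BJ)/def2-SVP in the gas phase. Once free energy is counted, the step has a barrier that comes to 38.1 kcal/mol above the separated molecules, in free energy (harmonic, 1 atm) at ωB97M-V/def2-TZVP//B3LYP-D3(BJ)/def2-SVP in the gas phase. The blind forecast of 38.0 kcal/mol for the barrier in free energy (harmonic, 1 atm) above the separated molecules at ωB97M-V/def2-TZVP//B3LYP-D3(BJ)/def2-SVP in the gas phase proved 0.1 kcal/mol too low, which counts as a hit.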